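`N[C:7](=O)[CH3:6].N[OH:2]`

What barrier does this step between acetamide and hydroxylamine have in two kinds of calculation, and where does it stand among the steps like it?

Start with what sits on the reacting atoms. In acetamide the carbonyl carbon C7 bears a doubly bonded oxygen, an amino group and the methyl carbon C6, and in hydroxylamine the oxygen O2 bears an amino group and the hydrogen H2: `N[C:7](=O)[CH3:6].N[OH:2]>>[CH4:6].N[O:2][C:7](N)=O`. The steps of one class all share one pattern of changing bonds between the same elements; in this step a carbon-hydrogen bond forms, a carbon-oxygen bond forms, a carbon-carbon bond breaks and a hydrogen-oxygen bond breaks; the members are steps that start from two molecules, taken from a public data set and computed anew. In the steps of one class the same bonds change and the same ones share an atom; the members have at most 10 non-hydrogen atoms.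

Now the step itself. Two bonds break and two form, all among the atoms C6, C7, O2 and H2. C6-C7 breaks, which parts the methyl group from the carbonyl carbon. O2-H2 breaks, which parts H2 from the oxygen of hydroxylamine. At the saddle point these four atoms make up a ring of four atoms. C6-H2 forms, and C6 now bears four hydrogens, as methane, `C`. C7-O2 forms, and this new bond gives `N[O:2][C:7](N)=O`, where C7 bears an oxygen-bound amino group in the place of the methyl carbon.

Gas phase, electronic energies, barriers from the separated molecules; the geometries come from B3LYP-D3(BJ)/def2-SVP. The barrier of this step: 75.5 kcal/mol at M06-2X/def2-TZVP; 74.4 kcal/mol at ωB97M-V/def2-TZVP; the move, -1.1 kcal/mol. In its class, 69 steps computed alike, the same change comes to -0.3 kcal/mol in the median and to between -1.3 kcal/mol and +0.2 kcal/mol in eight of ten: this step lies inside that span. The class's median move is small, -0.3 kcal/mol, so it is the allowance that counts; take the barrier at M06-2X/def2-TZVP of a next step computed alike and add the median of its class; the barrier at ωB97M-V/def2-TZVP should lie within 1.0 kcal/mol of that: in the class itself that held for eight of ten or more of the steps. Taken as it is, this step's barrier at M06-2X/def2-TZVP misses the one at ωB97M-V/def2-TZVP by 1.1 kcal/mol; the sum with the median, 75.2 kcal/mol, is 0.8 kcal/mol off, within the allowance. This step is itself among the 69 steps counted.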